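Notes to self: one group swapped on the same cycloaddition. The three-atom partner `[CH:2]#[N+:7][NH-:8]` is common to both reactions. The varied partner is `C[C:6](C)=[CH:3]C=O` in the formyl member and `C[C:6](C)=[CH:3]C#N` in the cyano member. Reading the drawings, C6 carries two methyl groups in both partners, and C3 carries one hydrogen and the varied group. C2 attaches to C6, N8 attaches to C3, C2-N7 drops to a double bond, and C6-C3 drops to a single bond. The group therefore sits directly on an atom that takes a new bond. The drawn product has a five-membered ring.

From the structures alone, what should the swap do? The forecaster pictured the filled orbital of the dipole meeting the empty orbital of the alkene. Anything that lowers that empty orbital should lower the barrier. The forecaster assumed that the two methyl groups at C6 would cancel in the comparison. It reasoned that a conjugated formyl group would lower the empty orbital further than a conjugated cyano group would, and that it would put more of that orbital on C6. The forecaster expected the formyl member to have the lower barrier. It also guessed a definite size for the gap.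

Unless something else is named, an energy here is an electronic energy at ωB97M-V/def2-TZVP on geometries from B3LYP-D3(BJ)/def2-SVP in the gas phase, and a barrier is counted from the separated molecules. On the ranking of the two members: the blind forecast that the formyl member would have the lower barrier holds: the barrier in electronic energy above the separated molecules at ωB97M-V/def2-TZVP//B3LYP-D3(BJ)/def2-SVP in the gas phase for the formyl member, 6.4 kcal/mol, is lower than that for the cyano member, 8.9 kcal/mol. The blind forecast of 2.5 kcal/mol for the gap by which the formyl member would lie below the other, both barriers taken in electronic energy above the separated molecules at ωB97M-V/def2-TZVP//B3LYP-D3(BJ)/def2-SVP in the gas phase, came out exactly right, which counts as a hit. Going from the formyl member to the cyano member, the barrier in electronic energy above the separated molecules at ωB97M-V/def2-TZVP//B3LYP-D3(BJ)/def2-SVP in the gas phase of the cyano member lies 2.5 kcal/mol above that of the formyl member. Worth keeping beside it: the barrier in electronic energy above the separated molecules at B3LYP-D3(BJ)/def2-SVP in the gas phase for the formyl member, 2.7 kcal/mol, is lower than that for the cyano member, 5.1 kcal/mol.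

Now the two transition states, starting where the group sits. The bond to ask about at C3 is N8-C3. N8-C3 at the transition state of the formyl member, 2.59 Å, is longer than that bond at the transition state of the cyano member, 2.48 Å. Then comes C2-C6, at the carbon with the two methyl groups. By bond order is meant the Wiberg bond order in the IAO basis, at B3LYP-D3(BJ)/def2-SVP. The two members are about the same in the C2-C6 distance and the mean share of their change in bond order that the two forming bonds have made, all at the transition state. The transition state is early in both members. Inside the formyl member, C2-C6 is further along than N8-C3 at the transition state of the formyl member. How evenly do the two forming bonds change? The synchronicity at the transition state of the formyl member, 0.66, is smaller than that at the transition state of the cyano member, 0.78. And where does the step end? The reaction energy in electronic energy between the separate, relaxed molecules of the two sides at ωB97M-V/def2-TZVP//B3LYP-D3(BJ)/def2-SVP in the gas phase for the cyano member, -60.5 kcal/mol, is higher than that for the formyl member, -63.4 kcal/mol.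

Does the N8-C3 distance at the transition state go along with the barrier here?

In this pair the lower barrier in electronic energy above the separated molecules at ωB97M-V/def2-TZVP//B3LYP-D3(BJ)/def2-SVP in the gas phase goes with the longer N8-C3 distance at the transition state.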